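`[BH3-:5][NH3+:3].CC(C)(c1ccco1)[CH:4]=[O:9]>>[BH2:5][NH2:3].CC(C)(c1ccco1)[CH2:4][OH:9]`

`[BH3-:5][NH3+:3].CC(C)(F)[CH:4]=[O:9]>>[BH2:5][NH2:3].CC(C)(F)[CH2:4][OH:9]`

The pair shown is made of two reactions of a single class: from left to right as drawn, a transfer of two hydrogens from an amine borane to a carbonyl group each time.

One group separates the two reactions: the 2-furyl member carries a furan ring where the fluoro member carries a fluorine atom. The left-hand side of each reaction holds two molecules: the amine borane, with boron B5 bonded to nitrogen N3, and an aldehyde, whose carbonyl group joins carbon C4 to oxygen O9. B5 bears a formal negative charge and N3 a formal positive charge. The right-hand side of each reaction also holds two molecules: a neutral molecule with two hydrogens on each of B5 and N3, and a primary alcohol. In both members, the right-hand side has two bonds that the left-hand side lacks, H5-C4 and H3-O9. Two bonds of the left-hand side are gone, B5-H5 and H3-N3. C4-O9 drops to a single bond. On both sides, the changed group stands on the carbon next to C4, which also bears two methyl groups. The furan ring is linked there through a ring carbon beside its ring oxygen. That ring carbon, like the fluorine atom, is two bonds from C4 and three from O9.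

Which member has the lower, that is the more negative, reaction energy is said only for differences above 1.0 kcal/mol; one definition serves both members: right-hand side less left-hand side, taken between the separate, relaxed molecules of the two sides; neither the kind of energy nor the medium changes: each number is an electronic reaction energy in the gas phase; the structures of reactants and products were optimised once, at B3LYP-D3(BJ)/def2-SVP, and both levels use them. At B3LYP/def2-SVP the reaction energy of the 2-furyl member is -23.2 kcal/mol and that of the fluoro member -26.1 kcal/mol: the fluoro member is lower in reaction energy by 2.9 kcal/mol. For the reaction energy at B3LYP-D3(BJ)/def2-SVP the calculation returns -23.9 kcal/mol for the 2-furyl member and -26.2 kcal/mol for the fluoro member: the fluoro member is lower in reaction energy by 2.3 kcal/mol. Subtracting the 2-furyl member's reaction energy from the fluoro member's gives the energy of a formal exchange: the fluoro member's reaction forwards, the 2-furyl member's backwards. On going from B3LYP/def2-SVP to B3LYP-D3(BJ)/def2-SVP the reaction energy of the 2-furyl member shifts by -0.7 kcal/mol, the one of the fluoro member by -0.1 kcal/mol: the difference goes from -2.9 kcal/mol to -2.3 kcal/mol, a change of 0.6 kcal/mol. In this class, where 271 pairs of 249 reactions are counted, a reaction energy shifts by 0.5 kcal/mol in the median, a difference by 0.3 kcal/mol (sizes only); eight in ten differences change by 0.6 kcal/mol at most; ranking is possible at B3LYP/def2-SVP for 202 pairs: at B3LYP-D3(BJ)/def2-SVP the ranking comes out the same in 187, opposite in none, too close to call in 15; this pair is part of that count. On a further pair from this class, no correction is applied: the difference at B3LYP/def2-SVP is taken over at B3LYP-D3(BJ)/def2-SVP, and eight times out of ten that misses by 0.6 kcal/mol or less; in 187 of the 202 ranked pairs the lower member stays the same; the 0.3 kcal/mol of a difference compares with 0.5 kcal/mol for a reaction energy on its own: larger, though not double; whether either level is right in itself, these counts do not say. This pair's own difference changes by 0.6 kcal/mol between the two settings, within the rule's 0.6 kcal/mol; at B3LYP/def2-SVP as at B3LYP-D3(BJ)/def2-SVP, the lower reaction energy belongs to the fluoro member.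

How often such an estimate holds was counted on some computed cases of the class; for further cases it may hold less often.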